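`O[C:5]1=[C:9](O)C[NH:12][C:3]1=[O:8]>>O[C:5](=[C:3]=[O:8])[C:9]1(O)C[NH:12]1` is the first reaction, and `C1CC12[O:2][CH2:11][CH2:7]2>>C1CC1([O+:2]=[CH-:11])[CH3:7]` is the second reaction. Each starts from a small heterocycle and ends in a three-membered ring that carries open-chain groups.

The first reaction starts from `[O:8]=[C:3]1[NH:12]C[C:9](O)=[C:5]1O`, a lactam with a five-membered ring. The ring runs from the carbonyl carbon C3 to C5, on to C9, through an unlabelled methylene group to N12, and back to C3. C3 carries the carbonyl oxygen O8, and with N12 it makes up the amide group. C5 and C9 are joined by a double bond, and each of them bears a hydroxyl group: an enediol stands next to the amide carbonyl group. N12 keeps one hydrogen atom on both sides of the arrow. The changes can be read off the drawing. N12-C3 breaks, which opens the lactam ring at the amide. N12-C9 forms, which closes a new ring out of N12, C9 and the methylene group. The new ring is an aziridine, three-membered. C5-C9 drops to a single bond. C3-C5 rises to a double bond. The carbonyl group of C3 and O8 is drawn double on both sides. In the product `[O:8]=[C:3]=[C:5](O)[C:9]1(O)C[NH:12]1` the atoms C5, C3 and O8 stand in a row of two cumulated double bonds, a ketene, with the hydroxyl group still on C5. C9, once an alkene carbon, now has four single bonds: to C5, to its hydroxyl group, to the methylene group and to N12. Present at the end and absent at the start are the ketene group and the aziridine ring; gone are the amide and the double bond of the enediol. Every hydrogen atom stays on the atom that bore it. At the saddle point N12, C9, C5 and C3 form a ring of four, and O8 lies outside it. Each barrier is counted from the minimum at the reactant end of the path; all stand at ωB97M-V/def2-TZVP on geometries from B3LYP-D3(BJ)/def2-SVP in the gas phase. Zero-point and thermal terms come from a frequency calculation at B3LYP-D3(BJ)/def2-SVP, at 298.15 K. For the first reaction, in kcal/mol: 81.2 in electronic energy, 78.9 with zero-point energy, 78.9 as an enthalpy, 78.9 as a free energy (harmonic, 1 atm), 78.9 as a free energy (low modes after Grimme, 1 M).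

The second reaction starts from `[CH2:11]1[CH2:7]C2(CC2)[O:2]1`, a spiro ether free of any other functional group. A cyclopropane ring and a four-membered oxetane ring share one unlabelled carbon atom. From that spiro carbon the oxetane runs through O2, C11 and C7 and back. C11, next to the oxygen atom, is a methylene group, and H11 is one of its two hydrogen atoms; C7 is a methylene group too. C7-C11 breaks, which opens the oxetane. C11-H11 breaks and C7-H11 forms. H11 ends on C7, which turns from a ring methylene group into a methyl group on the cyclopropane. C11-O2 rises to a double bond. In the product `[CH-:11]=[O+:2]C1([CH3:7])CC1` C11 keeps a single hydrogen atom and is bonded to O2 alone; the drawing puts a positive formal charge on O2 and a negative one on C11. The cyclopropane ring passes through unchanged. New at the end are the methyl group and the one-carbon end group on oxygen; gone is the oxetane. At the saddle point C7, H11 and C11 form a ring of three, and O2 lies outside it. From electronic energy to free energy, the second reaction's barrier in kcal/mol reads 86.1 (electronic energy), 81.9 (zero-point energy added), 81.9 (enthalpy), 82.1 (free energy, harmonic, 1 atm), 82.0 (free energy, low modes after Grimme, 1 M). A move of the standard state from 1 atm to 1 M changes neither free-energy barrier: one species goes in and one saddle point comes out in each reaction. What is left of the last step once the standard state is set aside, about 0.0 in the first reaction and about -0.2 kcal/mol in the second, is the low modes' treatment after Grimme.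

The drawings show several likenesses. Each reactant is one ring compound with one heteroatom in the ring that opens. Each product keeps all atoms in one molecule. In each, one atom moves to a nearby carbon atom while a ring bond is given up, and in each product a carbon atom that has left the opened ring is drawn with a double bond to oxygen. The unlikenesses are many. The lactam has nitrogen, three oxygen atoms, a double bond between carbon atoms and a carbonyl group; the spiro ether is saturated and has one oxygen atom. The ring that opens has five members in the lactam and four in the ether. A three-membered ring is made in the lactam's rearrangement, whereas the ether brings its own from the start. The lactam's product is drawn free of formal charges, the ether's product with two. The migrating atom is nitrogen in one case and hydrogen in the other. Going by the atoms at the ends of the changing bonds, one or more of the bonds that form or break in the second reaction end at a hydrogen atom, in the first reaction none does; both start from one molecule and end as one. Between the lactam opening and the oxetane opening, in electronic energy the second reaction's barrier is the higher by 4.9 kcal/mol, in free energy (low modes after Grimme, 1 M) by 3.1 kcal/mol: the gap has shrunk by 1.8 kcal/mol. With nitrogen migrating from C3 to C9, the first reaction's zero-point step, -2.3 kcal/mol, lies between the first and the last tenth of the 2,894 reactions from one molecule with no hydrogen among the atoms whose bonds form or break, whose changing bonds close a ring of four: median -1.9, first and last tenth -3.3 and -0.8 kcal/mol. Where H11 passes from C11 to C7, the second reaction's zero-point step, -4.2 kcal/mol, lies between the first and the last tenth of the 830 reactions from one molecule, where a hydrogen goes from carbon to carbon: median -3.7, first and last tenth -5.2 and -2.7 kcal/mol. Taking the nitrogen shift and the hydrogen shift side by side, zero-point energy shifts the second reaction's barrier by -4.2 and the first reaction's by -2.3 kcal/mol; 1.9 kcal/mol lies between the two steps, and the lower one is the second reaction's. Counted off the drawings, the lactam has five bonds to hydrogen and the spiro ether eight; the first reaction has five modes above 2,500 cm-1 in the reactant and five at the saddle point; the second has eight and seven; in both the first count equals the number of bonds to hydrogen atoms. With C11-H11 of the spiro ether among the bonds that break, the modes above 2,500 cm-1 move the first reaction's barrier by +0.2 and the second's by -4.5 kcal/mol: the second reaction's part is the lower by 4.7 kcal/mol; all other modes together move the first's by -2.5 and the second's by +0.3 kcal/mol. Here, as in 79 of 100 pairs of this kind, the reaction with a hydrogen among the atoms whose bonds form or break has the lower zero-point step. The modes above 2,500 cm-1 are the stretches of the bonds to hydrogen; in the second reaction the one such bond that breaks has no stretch of that kind at the saddle point: it has become the motion over the barrier, which carries no zero-point energy: so the second reaction's barrier with zero-point energy falls.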